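The bonds to make and break, by label, come straight off this drawing: `C[C:8]#[CH:3].C[Si](C)(C)C[S:7][OH:1]>>C[Si](C)(C)C[S@:7]([C:8](C)=[CH2:3])=[O:1]`. Two bonds form and one breaks: O1-H1 breaks, C3-H1 forms with H1 coming over from the oxygen, and C8-S7 forms between the sulfur and the other alkyne carbon. Note to self on who is who. The first molecule is propyne, with C3 and C8 as the two carbons of the triple bond; C3 is the terminal carbon and carries its own hydrogen, and C8 carries the methyl group. The second molecule is a sulfenic acid: S7 bears the hydroxyl group made of O1 and H1 and, on its other side, a methylene carbon, which in turn bears a trimethylsilyl group. The silicon stands one carbon away from S7. C3-C8 drops to a double bond, and O1-S7 rises to a double bond. What is new in the product: C8 now bears S7, and C3 is a methylene end with the former H1 as its second hydrogen; S7 is a sulfoxide sulfur, drawn with one defined configuration, and O1 no longer carries a hydrogen.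

For this reaction's class there is a card (a summary in numbers, counted over reactions of one class), made from 37 reactions that we computed ourselves; as drawn, each is a syn addition of a sulfenic acid to an alkyne over five centres, giving the vinyl sulfoxide; these reactions all pair ethyne with a sulfenic acid, or a terminal alkyne with methanesulfenic acid or another sulfenic acid; each holds 10 to 16 non-hydrogen atoms in all. From member to member of the card the group on the triple bond and the group on the sulfur of a sulfenic acid change. At ωB97M-V/def2-TZVP//B3LYP-D3(BJ)/def2-SVP in the gas phase, all energies are electronic; a barrier counts from the separated molecules. The barriers on the card centre on a median of 13.1 kcal/mol and, for eight of ten, stay between 11.6 kcal/mol and 16.1 kcal/mol. The card's test on itself: each member is left out in turn and given the median of the others; the mean absolute error is 1.6 kcal/mol, and 73% of the estimates lie within two kcal/mol. Left out in its turn, this reaction is given 13.1 kcal/mol. Computed, this reaction's barrier comes to 12.9 kcal/mol. This barrier lies inside the span in which eight of ten of the card's barriers lie. At 0.2 kcal/mol too high, the estimate's miss is smaller than the card's mean error of 1.6 kcal/mol. At the saddle point, for C3-H1 eight of ten of the card's reactions have 1.38 Å to 1.49 Å, the card estimates 1.44 Å, and the calculation gives 1.44 Å; for C8-S7 eight of ten of the card's reactions have 2.36 Å to 2.46 Å, the card estimates 2.39 Å, and the calculation gives 2.40 Å; for O1-H1 eight of ten of the card's reactions have 1.13 Å to 1.21 Å, the card estimates 1.17 Å, and the calculation gives 1.16 Å.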